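Two bonds have to be made in `[CH:5]#[N+:3][CH2-:1].CCOC(=O)/[CH:2]=[CH:7]/C>>CCOC(=O)[C@H:2]1[CH:5]=[N:3][CH2:1][C@@H:7]1C`, C5-C2 and C1-C7, and nothing has to be broken outright, while C2-C7 drops to a single bond. As drawn, from left to right, this step is a 1,3-dipolar cycloaddition of a nitrile ylide to an alkene. The nitrile ylide `[CH:5]#[N+:3][CH2-:1]` is a chain of three heavy atoms. C5 carries one hydrogen and is joined to N3 by a triple bond; N3 bears the formal positive charge; C1 is a methylene end with the formal negative charge, and the molecule as a whole is neutral. Its two carbon ends, C5 and C1, are the atoms that take up new bonds, and N3 between them takes up none. The alkene `CCOC(=O)/[CH:2]=[CH:7]/C` has its double bond between C2 and C7. C2 bears one hydrogen and the ethyl ester group, attached through the carbonyl carbon. C7 bears one hydrogen and a methyl group, and the ester group and the methyl group stand trans across the double bond as drawn. The pairing is thus C5 with the ester-bearing carbon C2, and C1 with the methyl-bearing carbon C7. The ester group and the methyl group are spectators in the list of changing bonds. The product `CCOC(=O)[C@H:2]1[CH:5]=[N:3][CH2:1][C@@H:7]1C` holds a new five-membered ring of four carbons and one nitrogen: three ring atoms come from the ylide and two from the alkene. In that ring C5 keeps its hydrogen and has a double bond to N3, the formal charges are gone, and C2 and C7 are now stereocentres.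

Gas phase, electronic energies, barriers from the separated molecules; the geometries come from B3LYP-D3(BJ)/def2-SVP. +2.7 kcal/mol: by so much this step's barrier moves from B3LYP-D3(BJ)/def2-SVP, 2.1 kcal/mol, to ωB97M-V/def2-TZVP, 4.8 kcal/mol. That move has a median of +2.7 kcal/mol in its class (104 steps computed alike) and runs from +2.2 kcal/mol to +3.2 kcal/mol in eight of ten: this step lies inside that span. For a next step of this class computed alike: add the class's median to the barrier at B3LYP-D3(BJ)/def2-SVP and allow for 0.5 kcal/mol: in eight of ten or more of these steps the sum lay that near the barrier at ωB97M-V/def2-TZVP. For this step too the sum came within the allowance: 4.8 kcal/mol, 0.0 kcal/mol from its barrier at ωB97M-V/def2-TZVP; without the median added the miss is 2.7 kcal/mol; this step is itself among the 104 steps counted.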